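In `C[S@:5](=[O:1])[CH2:8][CH2:3]CCl>>C[S:5][OH:1].ClC[CH:3]=[CH2:8]` one bond has to be made and two have to be broken: H3-O1 forms, H3-C3 breaks and C8-S5 breaks. In the same step C3-C8 rises to a double bond. The step drawn here, read from left to right, is a sulfoxide syn elimination.

The reactant `C[S@:5](=[O:1])[CH2:8][CH2:3]CCl` is one molecule, and the step divides it into two, `C[S:5][OH:1]` and `[CH2:8]=[CH:3]CCl`. Start at the sulfur. S5 carries a methyl group, the oxygen O1 and the methylene carbon C8, and the drawn structure marks S5 as a stereocentre. C8 bears two hydrogens, and its remaining neighbour is C3. C3 is also a methylene carbon: H3 is one of its two hydrogens, and its remaining substituent is a chloromethyl group. The chlorine is attached to the carbon next to C3, so it is bonded to neither of the two reacting carbons.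

Now follow the atoms through the step. H3 moves from C3 to O1, the oxygen that is attached to S5 in the reactant. O1 stays on S5, and the methyl group stays there too, so the first product, methanesulfenic acid, holds the methyl group, S5, O1 and H3. Its sulfur is drawn with two single bonds and carries no stereo mark. The second product, allyl chloride, holds everything else. C8 is now the methylene end of its double bond, with the two hydrogens it had in the reactant. C3 is the other end of that double bond and keeps one hydrogen and the chloromethyl group. The chloromethyl group is drawn alike on both sides of the arrow. At the reacting atoms, then, the substituents as drawn are the methyl group and O1 on S5, two hydrogens on C8, and the chloromethyl group and a hydrogen beside H3 on C3.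

How far a bond has come means the share that it has made of its change in Wiberg bond order between the path's two ends; energies are electronic, at B3LYP-D3(BJ)/def2-SVP, in the gas phase, counted from the minimum at the reactant end of the path. 24.2 kcal/mol up to the saddle point, +5.8 kcal/mol from end to end of the path. At the saddle point H3-O1 measures 1.25 Å (bond order 0.44), H3-C3 measures 1.37 Å (bond order 0.43) and C8-S5 measures 2.37 Å (bond order 0.45). The 34 steps of its class, computed alike, have a median of 50% for how far the three forming and breaking bonds have come at the saddle point, and eight of ten lie between 49% and 52%; here it is 52% on the mean: this step lies at the upper edge of that span, within a point of its end. Cut in two at their median reaction energy, +1.1 kcal/mol, these steps stand so: the half with the lower reaction energies has its saddle points at a median of 50%, the other half at 51%: within a point of each other: in this class the two halves do not part; this step is of the half with the higher reaction energies. Taken class by class, 116 classes computed alike: the classes' saddle points lie at a median of 27% in the third with the most downhill median reaction energies (-107.7 kcal/mol to -31.9 kcal/mol), 40% in the middle third, 51% in the third at the uphill end (-6.0 kcal/mol to +37.8 kcal/mol); this step's class, at +1.1 kcal/mol, belongs to the last third; for related steps textbooks know this direction, the more downhill the earlier the saddle point, as the Hammond postulate. Within 2 points of the median of this step's class: there lie eight of ten or more of its steps, and so much a next step of the class has to allow for. A basis as small as def2-SVP describes oxidised sulfur poorly. With the geometries unchanged, a better level, ωB97M-V/def2-TZVP, gives this step a barrier of 35.2 kcal/mol. For steps of this kind ωB97M-V/def2-TZVP puts the reaction energy about 9 kcal/mol higher than B3LYP-D3(BJ)/def2-SVP does, which would make it about +15 kcal/mol for this step. At ωB97M-V/def2-TZVP the median reaction energy for this step's class would be about +10 kcal/mol in place of +1.1 kcal/mol.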